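As drawn, `COc1ccccc1[CH2:7][c:1]1[n:3][o:5][c:2](=O)[o:8]1>>COc1ccccc1[CH2:7][N:3]=[C:1]=[O:8].O=[C:2]=[O:5]` places a methylene group, C7, on the ring carbon C1 of the starting heterocycle. C7 in turn carries a benzene ring, and that benzene ring bears a methoxy group on the carbon next to the point of attachment. The heterocycle has five ring atoms: two carbons, one nitrogen and two oxygens. C1 has the nitrogen N3 and the oxygen O8 as its ring neighbours. N3 is bound to the ring oxygen O5, and O5 and O8 are both bound to C2, which carries a carbonyl oxygen outside the ring. One starting molecule gives two product molecules. C7-C1 breaks and C7-N3 forms, which moves the methylene group from the ring carbon to the adjacent nitrogen. N3-O5 breaks and C2-O8 breaks, which opens the ring at two places. C1-O8 rises to a double bond, and C1 now bears N3 and O8 as its two neighbours, in an isocyanate whose nitrogen N3 carries C7. O5-C2 rises to a double bond, and C2 departs with its two oxygens as carbon dioxide.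

This reaction's class has a card (the numbers of one class's reactions, counted together), which rests on 49 reactions of our own computing; each is, as drawn, a loss of carbon dioxide from a dioxazolone to an isocyanate (the Lossen type); all of them start from a 1,4,2-dioxazol-5-one whose position 3 is bound to a CH2 group. The setting: electronic energy, ωB97M-V/def2-TZVP//B3LYP-D3(BJ)/def2-SVP, the gas phase; a barrier is measured from the minimum at the reactant end of the path. The card's barriers: median 41.9 kcal/mol; eight in ten from 41.4 kcal/mol to 42.7 kcal/mol. Estimating each member by the median of all the others gives a mean absolute error of 0.4 kcal/mol, and 100% of the members come out within two kcal/mol. Without this reaction in the count the card's median, its estimate, is 41.9 kcal/mol. Computed, this reaction's barrier comes to 42.8 kcal/mol. That lies at the upper edge of the span of the card's middle eight tenths, within 0.1 kcal/mol of that end. Estimate and calculation lie 0.9 kcal/mol apart, the estimate too low; on the mean the card errs by 0.4 kcal/mol, so this miss is the larger. At the saddle point, C7-N3: between 2.20 Å and 2.24 Å in eight of ten of the card's reactions, 2.21 Å by the card's estimate, 2.22 Å in the calculation; C7-C1: between 1.56 Å and 1.58 Å in eight of ten of the card's reactions, 1.57 Å by the card's estimate, 1.59 Å in the calculation; N3-O5: between 1.91 Å and 1.94 Å in eight of ten of the card's reactions, 1.93 Å by the card's estimate, 1.95 Å in the calculation; C2-O8: between 2.15 Å and 2.24 Å in eight of ten of the card's reactions, 2.19 Å by the card's estimate, 2.12 Å in the calculation.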